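Bonds to make in `FC(F)[C:8]#[N+:2][S-:7].CC(=O)O[CH:3]=[C:5](C)C>>CC(=O)O[C@H:3]1[C:8](C(F)F)=[N:2][S:7][C:5]1(C)C`: C8-C3 and S7-C5. As drawn, from left to right, this step is a 1,3-dipolar cycloaddition of a nitrile sulfide to an alkene.

The nitrile sulfide `FC(F)[C:8]#[N+:2][S-:7]` has the chain C8, N2, S7, with a triple bond between C8 and N2, a formal plus charge on N2 and a formal minus charge on S7. C8 also carries a difluoromethyl group. The alkene `CC(=O)O[CH:3]=[C:5](C)C` has its double bond between C3 and C5. C3 carries one hydrogen and the oxygen of an acetate ester group, and C5 carries two methyl groups. The pairing puts the carbon end of the chain on the acetate-bearing alkene carbon and the sulfur end on the dimethyl-bearing one. C3-C5 drops to a single bond, and C8-N2 drops from a triple to a double bond. The formal charges are gone in the product `CC(=O)O[C@H:3]1[C:8](C(F)F)=[N:2][S:7][C:5]1(C)C`, a five-membered ring of C3, C8, N2, S7 and C5. C3 is drawn there with a defined configuration.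

The geometries are those optimised in the gas phase, and a solvent model enters by single-point energies on them; the level is B3LYP-D3(BJ)/def2-SVP throughout, and the kind of energy is electronic; the zero of every barrier is the separated molecules. For this step a barrier of 2.9 kcal/mol in the gas phase stands beside one of 4.4 kcal/mol in a conductor-like polarizable continuum model of toluene: the change of medium shifts the barrier by +1.5 kcal/mol. Taking the 570 counted steps of the class together, this change of medium moves the barrier by +1.4 kcal/mol in the median; +0.9 kcal/mol to +2.3 kcal/mol covers eight of ten steps; this step is one of the counted; it lies within that span. Where a further step of this class comes in, the class's rule gives that step's barrier in the conductor-like model of toluene as the one in the gas phase plus 1.4 kcal/mol, plus or minus 0.9 kcal/mol (so far does the span reach from its median); what the margin covers is the shift's spread among the counted steps, not a model's error; the margin of this class is larger than half of its median shift (0.9 kcal/mol against 1.4 kcal/mol): in eight of ten counted steps the barrier shifts the same way, by +0.9 kcal/mol at one end and +2.3 kcal/mol at the other. Carried out on this step, the rule gives 2.9 kcal/mol plus 1.4 kcal/mol, that is 4.3 kcal/mol, while the conductor-like model of toluene gives 4.4 kcal/mol, so that 0.1 kcal/mol lies between the two, inside the margin; the barrier in the gas phase, left as it is, lies 1.5 kcal/mol from the value computed in the conductor-like model of toluene.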